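What happens to the ring in `CC(N)[C:8]1(N)[CH2:3][O:6][CH2:1]1>>CC(N)[C:8](N)=[CH2:1].[O:6]=[CH2:3]`, and what margin do I keep on the barrier of a further step of this kind?

The ring in which the bonds change is the one drawn in `CC(N)[C:8]1(N)[CH2:3][O:6][CH2:1]1`: C8, C3, O6 and C1, four atoms closed into one saturated ring. It comes apart into `C=C(N)C(C)N` and `C=O`. The steps of one class all share one pattern of changing bonds between the same elements; in this step a carbon-carbon bond breaks, a carbon-oxygen bond breaks, a carbon-carbon single bond becomes a double bond and a carbon-oxygen single bond becomes a double bond; the members are steps that start from one molecule, taken from two public data sets and computed anew. In the steps of one class the same bonds change and the same ones share an atom; the members have at most 9 non-hydrogen atoms.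

Let us take the atoms of that ring in turn. O6 is its one heteroatom, an ether oxygen bonded to the two methylene carbons C1 and C3, each of which bears two hydrogens. C8 closes the ring between those two methylene carbons and bears no hydrogen. Its other two substituents are an amino group and an aminoethyl side chain, whose carbon next to C8 carries a methyl group, another amino group and one hydrogen. In the step, C8-C3 breaks and C1-O6 breaks, and these two bonds share no atom. At the saddle point the reacting atoms form a ring of four atoms. What is new in the products is a pair of double bonds. C8-C1 rises to a double bond, which gives an alkene with the methylene end C1 and with the amino group and the side chain on C8. C3-O6 rises to a double bond, which gives formaldehyde.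

In this class one molecule passes through the saddle point; level, geometries and harmonic frequencies: B3LYP-D3(BJ)/def2-SVP; an ideal gas, 298.15 K, 1 atm; barriers count from the minimum at the reactant end of the path. A free energy of activation holds more than the electronic barrier: the changes in zero-point energy and thermal enthalpy, and the entropy change times minus the temperature. -4.1 kcal/mol: that is the correction of this step, whose barrier is 67.8 kcal/mol in electronic energy and 63.7 kcal/mol in free energy. -0.8 kcal/mol is the entropy term by itself: translation and nearly all rotation of the single molecule carry through to the saddle point unchanged. 90 of this class's steps give a median correction of -3.5 kcal/mol; their middle four fifths span -4.6 kcal/mol to -2.7 kcal/mol; the step told here lies inside that range. The rule to carry over: electronic barrier less 3.5 kcal/mol gives the barrier in free energy, within 1.1 kcal/mol for at least four in five counted steps. Here: 67.8 kcal/mol less 3.5 kcal/mol leaves 64.3 kcal/mol, against 63.7 kcal/mol computed: 0.6 kcal/mol apart, inside the margin.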